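The ring in which the bonds change in `C/[N:7]=[N+:5](\C)[N-:9]c1ccccc1Cl.[CH:4]#[CH:8]>>C[N:7]1[N:5](C)[N:9](c2ccccc2Cl)[CH:8]=[CH:4]1` is the ring of five reacting atoms at the saddle point: N7, N5, N9, C8 and C4. Three of these atoms are nitrogens in an open chain. N7 carries a methyl group and is drawn with a double bond to N5. N5 carries the second methyl group and a formal positive charge. N9 carries a formal negative charge and a phenyl ring, with chlorine on the ring carbon next to the one attached to N9. The other two atoms are C4 and C8 of acetylene, joined by a triple bond, and each carries one hydrogen. The two carbons are drawn alike, so only the labels tell which carbon meets which nitrogen.

What happens at the ends of the chain? N7 and N9 are its two ends. N7-C4 forms on one side and N9-C8 forms on the other, in the same step. N7-N5 drops to a single bond, and C4-C8 drops to a double bond. N5 stays joined to N9 by a bond drawn single on both sides of the arrow, and N5 and N9 lose their formal charges. The product, `C[N:7]1[CH:4]=[CH:8][N:9](c2ccccc2Cl)[N:5]1C`, has a five-membered ring of three nitrogens and two carbons. Read around that ring, the atoms run N7, N5, N9, C8, C4 and back to N7. Neither methyl group and no bond of the chlorine-bearing ring stands among the bonds that change. Every atom of the two partners is still present in the product.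

Energies are electronic, at B3LYP-D3(BJ)/def2-SVP; the barrier is counted from the complex of the two partners; each number in a solvent rests on single points at the gas-phase geometries and is set against the gas phase; 0.5 kcal/mol or less counts as about the same. For this step the calculation finds a barrier of 16.9 kcal/mol in the gas phase. Acetonitrile raises the barrier by 0.6 kcal/mol in the conductor-like model and lowers it by 0.2 kcal/mol in SMD: the second counts as about the same as in the gas phase. Toluene raises the barrier by 0.3 kcal/mol in the conductor-like model and lowers it by 0.4 kcal/mol in SMD: both count as about the same as in the gas phase. Between the two solvents in the conductor-like model the barrier differs by 0.3 kcal/mol, which counts as about the same. Charges are IAO charges. The labelled atoms are the three nitrogens N7, N5 and N9 of the chain and the two carbons C4 and C8 of acetylene, and at them N7-C4 and N9-C8 form, N7-N5 drops to a single bond and C4-C8 drops to a double bond. The labelled atoms bear 0.27 e less charge, whatever its sign, at the transition state than at the reactant end of the path. Take 100 steps computed alike whose labelled atoms bear over 0.10 e less charge, signs aside, at the transition state: acetonitrile in the conductor-like model lowers the barrier in 30 of them, leaves it about the same in 35 and raises it in 35; this step is among the 35 with the higher barrier; in SMD acetonitrile leaves this step's barrier about the same.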